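Bonds to make and break in `C[C:4]#[CH:1].COC(=O)c1ccc([S:3][OH:7])cc1>>COC(=O)c1ccc([S@@:3]([C:4](C)=[CH2:1])=[O:7])cc1`: C1-H7 and C4-S3 form, O7-H7 breaks. C1 is the terminal alkyne carbon and C4 is the one carrying the methyl group. S3 is bonded to the ring, para to the ester group, and carries O7, which carries H7. On the right, the former H7 is on C1, S3 is on C4, O7 is still on S3 but with S3-O7 drawn double instead of single, and C1-C4 is drawn double where the left side draws it triple.

As drawn, from left to right, this step is a syn addition of a sulfenic acid to an alkyne over five centres, giving the vinyl sulfoxide.

All of this is one step here, with one saddle point. What I want pinned down for later is what "the barrier" means for that saddle point. How high is it? Counted from where? And how much does the figure move when the energy method changes and the geometries stay put?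

Convention first, so I don't mix things up later: the setting, unless another is named: electronic energy, ωB97M-V/def2-TZVP//B3LYP-D3(BJ)/def2-SVP, the gas phase, with a barrier measured from the separated molecules. With that convention the saddle point stands at a barrier of 13.6 kcal/mol in electronic energy above the separated molecules at ωB97M-V/def2-TZVP//B3LYP-D3(BJ)/def2-SVP in the gas phase. The two molecules in that count are the alkyne `C#CC` and the sulfenic acid `COC(=O)c1ccc(SO)cc1`, each on its own.

The other starting point is the complex that the two partners form. Same saddle point, new zero: the calculation now has a barrier of 21.5 kcal/mol in electronic energy above the complex of the two partners at ωB97M-V/def2-TZVP//B3LYP-D3(BJ)/def2-SVP in the gas phase.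

How far apart do the two zeros lie? Here the answer comes from the geometry's own level. Counted from the complex of the two partners the barrier in electronic energy at B3LYP-D3(BJ)/def2-SVP in the gas phase is 10.1 kcal/mol higher than counted from the separated molecules. One caution: in a basis of this size each partner borrows the other's basis functions once the two are close, which lowers the complex and the transition state by a few kcal/mol against the separated molecules (basis-set superposition).

Now hold the zero at the separated molecules, keep the geometries as they are, and vary only the energy method. Side by side, with the saddle point and the minima on both sides kept as optimised at B3LYP-D3(BJ)/def2-SVP, the barrier in electronic energy above the separated molecules in the gas phase comes to 7.5 kcal/mol at B3LYP-D3(BJ)/def2-SVP, 8.7 kcal/mol at B3LYP-D3(BJ)/def2-TZVP, 13.1 kcal/mol at M06-2X/6-31G(d), 15.9 kcal/mol at ωB97X-D/6-311+G(d,p) and 13.6 kcal/mol at ωB97M-V/def2-TZVP.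

Then the shifts against the geometry's own level, one at a time. To begin with the pair that share a functional: with B3LYP-D3(BJ)/def2-SVP as the reference, B3LYP-D3(BJ)/def2-TZVP//B3LYP-D3(BJ)/def2-SVP gives a barrier, counted from the separated molecules, that is 1.2 kcal/mol higher, in electronic energy in the gas phase. Next entry: with B3LYP-D3(BJ)/def2-SVP as the reference, M06-2X/6-31G(d)//B3LYP-D3(BJ)/def2-SVP gives a barrier, counted from the separated molecules, that is 5.6 kcal/mol higher, in electronic energy in the gas phase. Last of the three: with B3LYP-D3(BJ)/def2-SVP as the reference, ωB97X-D/6-311+G(d,p)//B3LYP-D3(BJ)/def2-SVP gives a barrier, counted from the separated molecules, that is 8.4 kcal/mol higher, in electronic energy in the gas phase.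

Where does the step lead? The right-hand end is the vinyl sulfoxide `[CH2:1]=[C:4](C)[S@@:3](=[O:7])c1ccc(C(=O)OC)cc1`, with S3 bonded to C4 and the former H7 on C1. The path has a reaction energy that comes to -13.0 kcal/mol in electronic energy between the minima at the two ends of the path at B3LYP-D3(BJ)/def2-SVP in the gas phase. The step shows a reaction energy that comes to -19.9 kcal/mol in electronic energy between the minima at the two ends of the path at ωB97M-V/def2-TZVP//B3LYP-D3(BJ)/def2-SVP in the gas phase.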